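`C[C:1]#[C:2]C.COCO[BH:8]OCOC`

Look at the two molecules before anything else. C1 and C2 are the two carbons of a triple bond, and each of them carries one methyl group. In the other molecule, B8 carries the hydrogen H8 and two methoxymethoxy groups, each joined to boron through an oxygen. Here is the step as drawn: `C[C:1]#[C:2]C.COCO[BH:8]OCOC>>COCO[B:8](OCOC)/[C:1](C)=[CH:2]/C`.

As drawn, from left to right, this step is a hydroboration of an alkyne by a free monomeric borane, boron and hydrogen adding to one side over four centres.

What must change? Two new bonds have to form, C1-B8 and C2-H8, and B8-H8 breaks. The pair C1-C2 is drawn triple on the left and double on the right. Where do the structures of this path come from? The saddle point and the minima on both sides were optimised at B3LYP-D3(BJ)/def2-SVP, and every other level you meet today is a single point on those geometries. That leaves you with three questions. How high is the barrier at the level of the optimisation? What do the single points give for it? And how far does each single point stand from the level of the optimisation?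

The setting, unless another is named: electronic energy, B3LYP-D3(BJ)/def2-SVP, the gas phase, with a barrier measured from the separated molecules.

Start with the optimised saddle point, which stands at a 22.5 kcal/mol barrier at B3LYP-D3(BJ)/def2-SVP in the gas phase, in electronic energy, above the separated molecules. What about the single points? The first one yields a 26.9 kcal/mol barrier at M06-2X/def2-TZVP//B3LYP-D3(BJ)/def2-SVP in the gas phase, in electronic energy, above the separated molecules. The second one yields a 20.6 kcal/mol barrier at ωB97X-D/def2-SVP//B3LYP-D3(BJ)/def2-SVP in the gas phase, in electronic energy, above the separated molecules.

Now leave the saddle point and set the two ends of the step against each other. What separates them? The optimised minima themselves give a reaction energy of -45.0 kcal/mol at B3LYP-D3(BJ)/def2-SVP in the gas phase, in electronic energy, between the separate, relaxed molecules of the two sides. The first single point gives a reaction energy of -38.6 kcal/mol at M06-2X/def2-TZVP//B3LYP-D3(BJ)/def2-SVP in the gas phase, in electronic energy, between the separate, relaxed molecules of the two sides. The second gives a reaction energy of -46.4 kcal/mol at ωB97X-D/def2-SVP//B3LYP-D3(BJ)/def2-SVP in the gas phase, in electronic energy, between the separate, relaxed molecules of the two sides.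

Back to the barrier, then, and to your third question, with the levels taken in the same order. Set against B3LYP-D3(BJ)/def2-SVP, M06-2X/def2-TZVP//B3LYP-D3(BJ)/def2-SVP raises the barrier, counted from the separated molecules, by 4.4 kcal/mol; both barriers are in electronic energy in the gas phase. And the remaining single point? Set against B3LYP-D3(BJ)/def2-SVP, ωB97X-D/def2-SVP//B3LYP-D3(BJ)/def2-SVP lowers the barrier, counted from the separated molecules, by 1.9 kcal/mol; both barriers are in electronic energy in the gas phase.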